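Question: for the cycloaddition `F/[CH:2]=[CH:9]/[CH:7]=[CH2:5].O=C1C=CC(=O)[CH:1]=[C:3]1F>>O=C1C=CC(=O)[C@H:1]2[C@H:2](F)[CH:9]=[CH:7][CH2:5][C@@:3]12F`, what does "the barrier" mean, and which numbers can be quoted for its one saddle point?

Answer. The reacting atoms form a ring of six atoms: C1, C2, C9, C7, C5 and C3. The diene `[CH2:5]=[CH:7]/[CH:9]=[CH:2]/F` brings C2, C9, C7 and C5, with fluorine on C2. The quinone `O=C1C=CC(=O)[C:3](F)=[CH:1]1` brings C1 and C3, with fluorine on C3. Two bonds form, C5-C3 and C2-C1. C7-C9 rises to a double bond. C5-C7 drops to a single bond, C9-C2 drops to a single bond, and C3-C1 drops to a single bond. The shape of the transition state is exo, and the product is `O=C1C=CC(=O)[C@]2(F)CC=C[C@@H](F)[C@H]12`.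

How high does this saddle point lie, and above what is it counted? Two molecules meet here, and the count can begin at the separated molecules or at the complex that they form. A convention comes before any value: energies are given in electronic energy at ωB97M-V/def2-TZVP//B3LYP-D3(BJ)/def2-SVP in the gas phase, unless something else is named, and a barrier is counted from the separated molecules.

Under that convention the calculation finds a barrier in electronic energy above the separated molecules at ωB97M-V/def2-TZVP//B3LYP-D3(BJ)/def2-SVP in the gas phase that comes to 18.3 kcal/mol.

What does the same saddle point give when the count begins at the complex? The computed answer is a barrier in electronic energy above the complex of the two partners at ωB97M-V/def2-TZVP//B3LYP-D3(BJ)/def2-SVP in the gas phase that comes to 20.8 kcal/mol.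

How far apart do the two starting points lie at the level of the geometry itself? There, counted from the complex of the two partners the barrier in electronic energy at B3LYP-D3(BJ)/def2-SVP in the gas phase is 3.9 kcal/mol higher than counted from the separated molecules. The depth of the complex is no sharp number here: in a double-zeta basis close partners borrow each other's basis functions, and that lowers both the complex and the transition state by a few kcal/mol against the separated molecules.

What do the other levels give on the same geometries? Set side by side, on the geometries optimised at B3LYP-D3(BJ)/def2-SVP, the saddle point's and those of the minima on both sides, the barrier in electronic energy above the separated molecules in the gas phase comes to 12.1 kcal/mol at B3LYP-D3(BJ)/def2-SVP, 16.2 kcal/mol at B3LYP-D3(BJ)/def2-TZVP, 15.2 kcal/mol at M06-2X/6-311+G(d,p), 17.6 kcal/mol at M06-2X/def2-TZVP and 18.3 kcal/mol at ωB97M-V/def2-TZVP.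

Each of these can also be quoted as a shift against the geometry's own level. With the functional kept, going from B3LYP-D3(BJ)/def2-SVP to B3LYP-D3(BJ)/def2-TZVP//B3LYP-D3(BJ)/def2-SVP, in electronic energy in the gas phase, raises the barrier, counted from the separated molecules, by 4.0 kcal/mol. For the second functional, going from B3LYP-D3(BJ)/def2-SVP to M06-2X/6-311+G(d,p)//B3LYP-D3(BJ)/def2-SVP, in electronic energy in the gas phase, raises the barrier, counted from the separated molecules, by 3.1 kcal/mol. With its other basis, going from B3LYP-D3(BJ)/def2-SVP to M06-2X/def2-TZVP//B3LYP-D3(BJ)/def2-SVP, in electronic energy in the gas phase, raises the barrier, counted from the separated molecules, by 5.4 kcal/mol.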